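Take the step as drawn, and start with the groups on and next to its reacting atoms: `N#C[C:10]1=[C:7](C#N)[C@H:5]2[CH2:9][CH2:3][C@@H:4]1[CH:1]=[C:6]2c1cccc(Cl)c1>>N#C[c:10]1[c:7](C#N)[cH:5][c:6](-c2cccc(Cl)c2)[cH:1][cH:4]1.[CH2:9]=[CH2:3]`. The step drawn here, read from left to right, is a retro-Diels-Alder loss of an alkene from a bicyclooctadiene to an arene.

What do you see in the reactant, `N#C[C:7]1=[C:10](C#N)[C@H:4]2[CH:1]=[C:6](c3cccc(Cl)c3)[C@@H:5]1[CH2:9][CH2:3]2`? Start at the two bridgeheads, C4 and C5, each a ring carbon with one hydrogen. Three bridges join them. One bridge is C10 and C7, joined by a double bond, and each of these two carbons carries a cyano group. Another is C1 and C6, also joined by a double bond: C1 carries a hydrogen, and C6 carries a phenyl ring with a chlorine at its meta position. The remaining bridge is the pair of methylene carbons C3 and C9, which carry hydrogens alone. Now the connections: C4 is bonded to C10, C1 and C3, and C5 is bonded to C7, C6 and C9.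

Which bonds change? Two bonds break, C5-C9 and C4-C3, and the methylene pair leaves as ethene, `[CH2:9]=[CH2:3]`, in which C3-C9 rises to a double bond. Four single bonds of the reactant, C5-C7, C5-C6, C10-C4 and C4-C1, each gain double-bond character. The bond order of C7-C10 and of C1-C6 falls.

And what is new in `N#C[c:10]1[cH:4][cH:1][c:6](-c2cccc(Cl)c2)[cH:5][c:7]1C#N`? It has a six-membered benzene ring, in which C4 and C5 each bear one hydrogen. The chlorophenyl group on C6 stands para to the cyano group on C10.

Electronic energies in the gas phase, barriers from the reactant at its lowest located minimum; both levels on geometries from B3LYP-D3(BJ)/def2-SVP. This step's barrier is 30.9 kcal/mol at B3LYP-D3(BJ)/def2-SVP and 28.2 kcal/mol at B3LYP-D3(BJ)/def2-TZVP: it moves by -2.7 kcal/mol. Its class, 78 steps computed alike, has a median of -2.5 kcal/mol for that change, with eight of ten from -2.8 kcal/mol to -2.1 kcal/mol: this step lies inside that span. The barrier at B3LYP-D3(BJ)/def2-SVP with the class's median added came within 0.4 kcal/mol of the barrier at B3LYP-D3(BJ)/def2-TZVP in eight of ten or more of these steps: allow for as much on a next step of the class. Held against this step: the sum, 28.4 kcal/mol, lies 0.2 kcal/mol from the barrier at B3LYP-D3(BJ)/def2-TZVP, 28.2 kcal/mol: inside the allowance. On the same geometries the more reliable ωB97M-V/def2-TZVP gives this step a barrier of 36.7 kcal/mol.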